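Let us put the reactant on the board, `C[C:6](C)(C)[CH:9](C[OH:3])[C:5](O)=[O:4]`, and read what sits where. C9 is the central carbon: it carries the tert-butyl group through its quaternary carbon C6, the carboxyl group through C5, and a methylene arm that ends in the hydroxyl oxygen O3 with its hydrogen H3. On C5 we have the carbonyl oxygen O4 and a hydroxyl group that stays as it is. The product is `C[C:6](C)(C)[C:5](O)([OH:4])[CH:9]1C[O:3]1`. There C6 is attached to C5, O4 carries the former H3, and C9, the methylene carbon and O3 make a ring of three atoms.

Now the bookkeeping. C6-C9 breaks and C5-C6 forms, which moves the tert-butyl group from one carbon to its neighbour. C9-O3 forms, which closes the small ring. O3-H3 breaks and O4-H3 forms, which hands the hydrogen across. C5-O4 drops to a single bond. The reacting atoms H3, O3, C9, C6, C5 and O4 make up a ring of six atoms at the transition state.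

What would one expect from the drawing alone? The forecaster reasoned that C5 is the one electrophilic site, so that the shift of C6 toward C5 should open the event. It reasoned that this shift would push electron density onto O4 and leave C9 short of electrons. O3 was then expected to close onto C9. The forecaster thought that H3 would have a reason to move only once both oxygens carry charge, so the carbon-carbon change should come before the loss of the oxygen-hydrogen bond. The forecaster expected that the path would therefore run in two stages. The forecaster argued that an alkyl shift onto an unactivated carboxyl group without any helper should cost a very high barrier. It also reasoned that the product should lie above the reactant, so that the transition state should be late.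

Now we walk the path. Two conventions before we start: unless something else is named, an energy here is an electronic energy at B3LYP-D3(BJ)/def2-SVP in the gas phase, and a barrier is counted from the minimum at the reactant end of the path. And the charges are IAO charges and the bond orders are of Wiberg's kind, in the IAO basis.

We begin at the reactant end of the stretch and look at the two bonds of C6 and at where H3 sits between the two oxygens: 1% into the stretch of the path in which the bonds change, the electronic energy at B3LYP-D3(BJ)/def2-SVP in the gas phase stands at 36.7 kcal/mol above the minimum at the reactant end of the path; C5-C6 is 2.31 Å long (bond order 0.06), C9-O3 is 2.48 Å long (0.04), O4-H3 is 1.98 Å long (0.04), C6-C9 is 1.87 Å long (0.79), O3-H3 is 0.97 Å long (0.82).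

Next we go to the middle of the stretch and ask the same things: how C6 is shared between C9 and C5, what O3 is doing toward C9, and whether H3 is still with O3. There, 50% into that stretch the energy stands at 79.6 kcal/mol; C5-C6 is 2.00 Å long (bond order 0.32), C9-O3 is 2.20 Å long (0.10), O4-H3 is 1.71 Å long (0.11), C6-C9 is 2.34 Å long (0.40), O3-H3 is 1.00 Å long (0.75).

Where is the top? The transition state lies at 66% of the stretch of the path in which the bonds change. For the height, the path itself shows a barrier in electronic energy above the minimum at the reactant end of the path at B3LYP-D3(BJ)/def2-SVP in the gas phase that comes to 90.1 kcal/mol. A single-point check on the same geometries yields a barrier in electronic energy above the minimum at the reactant end of the path at ωB97M-V/def2-TZVP//B3LYP-D3(BJ)/def2-SVP in the gas phase that comes to 93.1 kcal/mol. On that height, the blind forecast of 68.0 kcal/mol for the barrier in electronic energy above the minimum at the reactant end of the path at B3LYP-D3(BJ)/def2-SVP in the gas phase was 22.1 kcal/mol too low.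

Which bonds can be put in sequence? For the departing tert-butyl group against ring closure, along the path C9-O3 lags behind C6-C9. Against the hydrogen, along the path O3-H3 lags behind C6-C9. The two bonds of H3 we take as a pair: along the path O4-H3 and O3-H3 change together.

As for the new carbon-carbon bond and the hydrogen, the blind forecast that C5-C6 would change before O3-H3 along the path has the numbers leaning in its favour: at the middle of the stretch they put C5-C6 ahead, though not by enough on every measure for a firm call. The forecast that the path would run in two stages does not hold: the path runs in one stage. Concerning the place of the saddle point: the forecast that the transition state would be late does not hold: judged by how far the bond changes have come, the transition state is central.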